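What happens to the barrier of this furan and aldehyde reaction when the group on the aldehyde carbon is changed?

Let us start with the drawings, which for the fluoro member is `Cl[c:4]1o[cH:9][cH:5][cH:7]1.FC[CH:1]=[O:3]>>FC[C@@H:1]1[C@@:4]2(Cl)O[C@H:9]([CH:5]=[CH:7]2)[O:3]1` and for the difluoromethyl member is `Cl[c:4]1o[cH:9][cH:5][cH:7]1.FC(F)C[CH:1]=[O:3]>>FC(F)C[C@H:1]1[C@:4]2(Cl)O[C@@H:9]([CH:5]=[CH:7]2)[O:3]1`. The diene partner is `Cl[c:4]1[cH:7][cH:5][cH:9]o1` in both, with chlorine on C4. C4 is joined to the ring oxygen and to C7, and C9 is the other carbon beside that oxygen. Two bonds form, C4-C1 and C9-O3. In the aldehyde `[O:3]=[CH:1]CF`, C1 carries a carbon with one fluorine. In `[O:3]=[CH:1]CC(F)F`, C1 carries a methylene group, and the two fluorines sit on the carbon beyond it. The change begins on the carbon next to C1, an atom that gains a bond, and the chlorine on C4 stays in both.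

The forecaster reasoned that the barrier should depend largely on how electron-poor the carbonyl carbon is. It reasoned that inductive pull should fade with each saturated carbon, so one fluorine close to C1 should count for more than two fluorines further out. The forecaster expected the shorter chain to be the less encumbering one as well. The forecaster expected the fluoro member to have the lower barrier, and it guessed a size for the gap.

Now for the energies: here the level is ωB97M-V/def2-TZVP//B3LYP-D3(BJ)/def2-SVP in the gas phase, energies are told in electronic energy and a barrier is measured from the separated molecules, save where something else is named. On the ordering of the two members, the blind forecast that the fluoro member would have the lower barrier holds: the barrier in electronic energy above the separated molecules at ωB97M-V/def2-TZVP//B3LYP-D3(BJ)/def2-SVP in the gas phase for the difluoromethyl member, 22.9 kcal/mol, is higher than that for the fluoro member, 21.6 kcal/mol. The blind forecast of 1.5 kcal/mol for the gap by which the fluoro member would lie below the other, both barriers taken in electronic energy above the separated molecules at ωB97M-V/def2-TZVP//B3LYP-D3(BJ)/def2-SVP in the gas phase, came out 0.2 kcal/mol too large, which counts as a hit. Read from one member to the other, the barrier in electronic energy above the separated molecules at ωB97M-V/def2-TZVP//B3LYP-D3(BJ)/def2-SVP in the gas phase of the difluoromethyl member lies 1.3 kcal/mol above that of the fluoro member.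

Next come the transition states themselves. In each, the reacting atoms form a ring of six atoms, and the shape is endo. One convention before we read them: by bond order is meant the Wiberg bond order in the IAO basis, by charge the IAO charge, at B3LYP-D3(BJ)/def2-SVP. The group was changed beside C1. The bonds to ask about are C4-C1, then C9-O3, and then the charges on the reacting atoms. The two members are about the same in the mean share of their change in bond order that the two forming bonds have made, the charge on C4, the charge on C9, the charge on C1, the charge on O3 and the synchronicity, all at the transition state. Taking the two forming bonds of the difluoromethyl member in turn, at the transition state of the difluoromethyl member, C9-O3 is less advanced than C4-C1. For the place of the saddle point along the path, the transition state is central in both members.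

The step ends at the product, and there the reaction energy in electronic energy between the separate, relaxed molecules of the two sides at ωB97M-V/def2-TZVP//B3LYP-D3(BJ)/def2-SVP in the gas phase for the fluoro member, -2.2 kcal/mol, and that for the difluoromethyl member, -2.9 kcal/mol, are about the same. Beside all this stands a second pair of barriers: the barrier in electronic energy above the separated molecules at B3LYP-D3(BJ)/def2-SVP in the gas phase for the fluoro member, 19.4 kcal/mol, and that for the difluoromethyl member, 19.9 kcal/mol, are about the same.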